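`N#CC/[CH:8]=[S+:4]/[O-:6].C[C:7]#[C:9]c1ccoc1`

Five reacting atoms, C8, S4, O6, C9 and C7, form the ring at the transition state of this step: `N#CC/[CH:8]=[S+:4]/[O-:6].C[C:7]#[C:9]c1ccoc1>>C[C:7]1=[C:9](c2ccoc2)[O:6][S:4][C@H:8]1CC#N`. The step drawn here, read from left to right, is a 1,3-dipolar cycloaddition of a sulfine (a thiocarbonyl oxide) to an alkyne. Read off the drawing, C7 carries the methyl group, C9 the furan ring and C8 the cyanomethyl group. C8-C7 and O6-C9 are the two bonds that form. C8-S4 drops to a single bond, and C7-C9, a triple bond in the alkyne, is a double bond in the product ring.

Those are the structures, and a sceptic now has questions. How high does the saddle point stand? Which energy is meant when somebody says "the barrier", and does the answer stay put when the energy changes its kind? A number needs its terms fixed. Throughout, unless something else is named, an energy here is an electronic energy at ωB97M-V/def2-TZVP on geometries from B3LYP-D3(BJ)/def2-SVP in the gas phase, and a barrier is counted from the separated molecules. The step has a barrier in electronic energy above the separated molecules at ωB97M-V/def2-TZVP//B3LYP-D3(BJ)/def2-SVP in the gas phase that comes to 22.4 kcal/mol.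

That figure leaves the vibrations out. Zero-point energy is the energy a molecule keeps in its vibrations even in its lowest vibrational state. With this term included, the calculation arrives at a barrier in electronic energy with zero-point energy above the separated molecules at ωB97M-V/def2-TZVP//B3LYP-D3(BJ)/def2-SVP in the gas phase that comes to 23.4 kcal/mol. How far has the number moved? Going from electronic energy to electronic energy with zero-point energy at B3LYP-D3(BJ)/def2-SVP in the gas phase moves the barrier, counted from the separated molecules, by 1.0 kcal/mol, which counts as about the same.

Enthalpy is the next kind to ask about, and the step shows a barrier in enthalpy above the separated molecules at ωB97M-V/def2-TZVP//B3LYP-D3(BJ)/def2-SVP in the gas phase that comes to 22.9 kcal/mol. Going from electronic energy to enthalpy at B3LYP-D3(BJ)/def2-SVP in the gas phase moves the barrier, counted from the separated molecules, by 0.5 kcal/mol, which counts as about the same.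

What does free energy say? The calculation reports a barrier in free energy (harmonic, 1 atm) above the separated molecules at ωB97M-V/def2-TZVP//B3LYP-D3(BJ)/def2-SVP in the gas phase that comes to 36.7 kcal/mol. Going from electronic energy to free energy (harmonic, 1 atm) at B3LYP-D3(BJ)/def2-SVP in the gas phase raises the barrier, counted from the separated molecules, by 14.3 kcal/mol.

Does the treatment of low modes matter to that figure? The Grimme treatment brings a barrier in free energy (low modes after Grimme, 1 atm) above the separated molecules at ωB97M-V/def2-TZVP//B3LYP-D3(BJ)/def2-SVP in the gas phase that comes to 37.4 kcal/mol.

What of the standard state? Harmonic free energy at the second standard state gives a barrier in free energy (harmonic, 1 M) above the separated molecules at ωB97M-V/def2-TZVP//B3LYP-D3(BJ)/def2-SVP in the gas phase that comes to 34.8 kcal/mol. The Grimme treatment at that state gives a barrier in free energy (low modes after Grimme, 1 M) above the separated molecules at ωB97M-V/def2-TZVP//B3LYP-D3(BJ)/def2-SVP in the gas phase that comes to 35.5 kcal/mol.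

And where does the step lead? The step ends with a reaction energy of -49.2 kcal/mol in electronic energy between the minima at the two ends of the path at ωB97M-V/def2-TZVP//B3LYP-D3(BJ)/def2-SVP in the gas phase. The geometry method gives a reaction energy of -57.0 kcal/mol in electronic energy between the minima at the two ends of the path at B3LYP-D3(BJ)/def2-SVP in the gas phase.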